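Look first at what surrounds the sulfur. It carries two oxygens, and a methylene carbon sits on each side of it. The step as drawn is `O=C[C:10]1=[CH:2][CH:4]=[CH:8][CH2:5][S:6](=O)(=O)[CH2:7]1>>O=C[C:10](/[CH:2]=[CH:4]\[CH:8]=[CH2:5])=[CH2:7].O=[S:6]=O`. The ring of the reactant has seven members. In the labels, S6 is bonded to C5 and to C7, C7 is bonded to C10, and C10 bears the formyl group. At the other methylene end, C5 is bonded to C8. The drawing has C5-S6 and C7-S6 breaking, and the sulfur leaves with its two oxygens as sulfur dioxide. Along the carbon chain, C5-C8, C4-C2 and C10-C7 each gain double-bond character, while C8-C4 and C2-C10 each drop to a single bond.

As drawn, from left to right, this step is a cheletropic loss of sulfur dioxide from a 2,7-dihydrothiepine 1,1-dioxide to a hexa-1,3,5-triene whose middle double bond is cis along the chain.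

The forecaster expected this extrusion to be easy. It reasoned that a very stable small molecule would be leaving. It also reasoned that the delocalized triene forming along the chain would stabilize the transition state. The formyl group on C10 should help a little too, by favouring the developing C10-C7 double bond. For the overall energy, the forecaster reasoned that two fairly strong carbon-sulfur bonds would be lost. It expected the conjugated triene and the sulfur dioxide to pay most of that back. The step should then end close to even in electronic energy, slightly downhill.

Now for the height of the climb. Barriers are counted from the reactant at its lowest located minimum; unless something else is named they are given in electronic energy, in the gas phase, at ωB97M-V/def2-TZVP//B3LYP-D3(BJ)/def2-SVP. The step has a 38.0 kcal/mol barrier in electronic energy above the reactant at its lowest located minimum at ωB97M-V/def2-TZVP//B3LYP-D3(BJ)/def2-SVP in the gas phase. The blind forecast of 22.0 kcal/mol for the barrier in electronic energy above the reactant at its lowest located minimum at ωB97M-V/def2-TZVP//B3LYP-D3(BJ)/def2-SVP in the gas phase lies 16.0 kcal/mol under the calculated value.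

Zero-point energy is the vibrational energy a molecule keeps even at absolute zero. With that term included, the step has a 35.0 kcal/mol barrier in electronic energy with zero-point energy above the reactant at its lowest located minimum at ωB97M-V/def2-TZVP//B3LYP-D3(BJ)/def2-SVP in the gas phase. Enthalpy is the next kind of energy, and there the step shows a 35.7 kcal/mol barrier in enthalpy above the reactant at its lowest located minimum at ωB97M-V/def2-TZVP//B3LYP-D3(BJ)/def2-SVP in the gas phase. Free energy comes after that, where the calculation arrives at a 32.3 kcal/mol barrier in free energy (harmonic, 1 atm) above the reactant at its lowest located minimum at ωB97M-V/def2-TZVP//B3LYP-D3(BJ)/def2-SVP in the gas phase. Going from electronic energy to free energy (harmonic, 1 atm) at B3LYP-D3(BJ)/def2-SVP in the gas phase lowers the barrier, counted from the reactant at its lowest located minimum, by 5.7 kcal/mol. Treating the low modes after Grimme gives a 33.3 kcal/mol barrier in free energy (low modes after Grimme, 1 atm) above the reactant at its lowest located minimum at ωB97M-V/def2-TZVP//B3LYP-D3(BJ)/def2-SVP in the gas phase. The standard state is the last thing to switch, and that switch gives a 33.3 kcal/mol barrier in free energy (low modes after Grimme, 1 M) above the reactant at its lowest located minimum at ωB97M-V/def2-TZVP//B3LYP-D3(BJ)/def2-SVP in the gas phase. The harmonic treatment on the same standard state gives a 32.3 kcal/mol barrier in free energy (harmonic, 1 M) above the reactant at its lowest located minimum at ωB97M-V/def2-TZVP//B3LYP-D3(BJ)/def2-SVP in the gas phase.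

Where does the count start? So far it has run from the zero named at the outset. The minimum at the reactant end of the path is a starting point of its own. On that footing the step has a 36.1 kcal/mol barrier in electronic energy above the minimum at the reactant end of the path at ωB97M-V/def2-TZVP//B3LYP-D3(BJ)/def2-SVP in the gas phase.

Where does the step lead? The path ends with a 22.4 kcal/mol reaction energy in electronic energy between the minima at the two ends of the path at ωB97M-V/def2-TZVP//B3LYP-D3(BJ)/def2-SVP in the gas phase. The separated products show a 22.5 kcal/mol reaction energy in electronic energy between the separate, relaxed molecules of the two sides at ωB97M-V/def2-TZVP//B3LYP-D3(BJ)/def2-SVP in the gas phase. The geometry method alone gives a 12.1 kcal/mol reaction energy in electronic energy between the minima at the two ends of the path at B3LYP-D3(BJ)/def2-SVP in the gas phase. The blind forecast of -3.0 kcal/mol for the reaction energy in electronic energy between the separate, relaxed molecules of the two sides at ωB97M-V/def2-TZVP//B3LYP-D3(BJ)/def2-SVP in the gas phase lies 25.5 kcal/mol under the calculated value.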